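`COc1ccc([C@H:5]([CH:4]=[CH2:2])[S:9][C:8]#[N:1])cc1`

A: The forecaster thought at once of the para methoxy group and reasoned that it should stabilize positive charge at the benzylic carbon C5.

B: What exactly is drawn?

A: The reactant is `[CH2:2]=[CH:4][C@H:5]([S:9][C:8]#[N:1])c1ccc(OC)cc1`. C5 bears the aryl ring, S9 and the vinyl group made of C4 and C2. S9 is joined to C8, and C8 carries a triple bond to N1. The product is `COc1ccc(/[CH:5]=[CH:4]/[CH2:2][N:1]=[C:8]=[S:9])cc1`, with N1 on C2 and a double bond between C5 and C4.

B: Which bonds change on the way?

A: N1-C2 forms and S9-C5 breaks. C5-C4 rises to a double bond, C4-C2 drops to a single bond, N1-C8 drops to a double bond, and C8-S9 rises to a double bond. The reacting atoms N1, C2, C4, C5, S9 and C8 form a ring of six atoms at the transition state.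

B: What did the forecaster make of the leaving side?

A: It reasoned that sulfur would be a soft, polarizable leaving atom. The forecaster argued that the departing thiocyanate would be a well-stabilized anion. The forecaster judged that these effects should give a loose saddle point of ion-pair character.

B: What lengths would go with that picture?

A: S9-C5 should be stretched a long way at the saddle point. N1-C2 should still be open, with the new bond only beginning.

B: Where would the saddle point lie along the path?

A: The forecaster reasoned that the product would be a styrene conjugated with the electron-rich ring, so the step should release energy and the saddle point should be early.

B: How high would the barrier be?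

A: The forecaster judged that rearrangements of this sort should be thermally accessible. It expected the group on C5 to lower the barrier further by stabilizing the developing charge.

B: Then to the calculation. On what footing do its energies stand?

A: What follows is free energy (low modes after Grimme, 1 M) at ωB97M-V/def2-TZVP on geometries from B3LYP-D3(BJ)/def2-SVP in the gas phase wherever nothing else is named, with each barrier counted from the minimum at the reactant end of the path. For this shift the calculation gives a 22.3 kcal/mol barrier in free energy (low modes after Grimme, 1 M) above the minimum at the reactant end of the path at ωB97M-V/def2-TZVP//B3LYP-D3(BJ)/def2-SVP in the gas phase. The blind forecast of 22.0 kcal/mol for the barrier in free energy (low modes after Grimme, 1 M) above the minimum at the reactant end of the path at ωB97M-V/def2-TZVP//B3LYP-D3(BJ)/def2-SVP in the gas phase came out 0.3 kcal/mol too low, which counts as a hit.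

B: Now the breaking bond.

A: The reactant end has S9-C5 measuring 1.91 Å at the reactant end of the path, and the saddle point shows S9-C5 measuring 2.75 Å at the transition state. The forecast of 2.50 Å for S9-C5 came out 0.25 Å too short.

B: And the forming bond?

A: The product end of the path carries N1-C2 measuring 1.43 Å at the product end of the path, and the optimised saddle point has N1-C2 measuring 2.26 Å at the transition state. The forecast of 2.25 Å for N1-C2 came out 0.01 Å too short, which counts as a hit.

B: How do the bonds of the ring look at that point?

A: The charges are IAO charges and the bond orders are of Wiberg's kind, in the IAO basis, at B3LYP-D3(BJ)/def2-SVP. In those terms the saddle point has N1-C2 with a bond order of 0.23 at the transition state and S9-C5 with a bond order of 0.24. The remaining ring bonds show C8-S9 with a bond order of 1.50, C5-C4 with a bond order of 1.42 and C4-C2 with a bond order of 1.51. The same structure holds N1-C8 with a bond order of 2.42.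

B: What about the charges on nitrogen and sulfur?

A: The calculation places -0.24 e on N1 at the reactant end of the path and then -0.32 e on N1 at the transition state. Sulfur shows 0.20 e on S9 at the reactant end of the path and then -0.07 e on S9 at the transition state.

B: Counted toward the product bond orders, where do the two main bonds stand?

A: N1-C2 has covered 23% of the way to its product bond order at the transition state, and S9-C5 has covered 73% of the way to its product bond order. The two forming and breaking bonds have made 48% of their change in bond order on average. The blind forecast that the transition state would be early does not hold: the saddle point is central.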